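`C[C:6]1(C)[CH2:3][N:4](c2cccc(C#N)c2)[C:7]1=O`

Student: How high is the barrier for taking this four-membered ring apart, and how far does that number differ from one level of theory to another?

Tutor: The bonds C6-C7 and C3-N4 have to break on the way through `C[C:6]1(C)[CH2:3][N:4](c2cccc(C#N)c2)[C:7]1=O>>C[C:6](C)=[CH2:3].N#Cc1cccc([N:4]=[C:7]=O)c1`. Start by reading the reactant. The four-membered ring holds C3, N4, C7 and C6; C6 carries two methyl groups, C7 carries the carbonyl oxygen, and N4 carries a benzene ring with a cyano group. Of the ring bonds that remain, C6-C3 rises to a double bond and N4-C7 rises to a double bond. The ring therefore leaves as two separate molecules, `C=C(C)C` and `N#Cc1cccc(N=C=O)c1`. As drawn, from left to right, this step is a [2+2] cycloreversion of a beta-lactam to an alkene and an isocyanate.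

Two questions are open. How high is the saddle point between these structures, and what energy separates the two sides of the step? A third one is yours: how far do those numbers differ between levels on the same structures?

The saddle point and the minima on both sides were optimised at B3LYP-D3(BJ)/def2-SVP, and every other level here is a single point on those geometries. The level is B3LYP-D3(BJ)/def2-SVP in the gas phase, the energies are given in electronic energy and a barrier is counted from the reactant at its lowest located minimum, unless something else is named. For the step itself, the calculation gives a barrier that comes to 56.9 kcal/mol in electronic energy above the reactant at its lowest located minimum at B3LYP-D3(BJ)/def2-SVP in the gas phase. Between its two sides stands a 20.3 kcal/mol reaction energy in electronic energy between the separate, relaxed molecules of the two sides at B3LYP-D3(BJ)/def2-SVP in the gas phase.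

Three of the other levels share one functional and differ in basis set, so take them one after another. The first of them brings a barrier that comes to 61.2 kcal/mol in electronic energy above the reactant at its lowest located minimum at M06-2X/6-31G(d)//B3LYP-D3(BJ)/def2-SVP in the gas phase. Beside it stands a 23.8 kcal/mol reaction energy in electronic energy between the separate, relaxed molecules of the two sides at M06-2X/6-31G(d)//B3LYP-D3(BJ)/def2-SVP in the gas phase. In electronic energy in the gas phase, the change from B3LYP-D3(BJ)/def2-SVP to M06-2X/6-31G(d)//B3LYP-D3(BJ)/def2-SVP raises the barrier, counted from the reactant at its lowest located minimum, by 4.3 kcal/mol.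

What does the second basis set give? The answer is a barrier that comes to 59.3 kcal/mol in electronic energy above the reactant at its lowest located minimum at M06-2X/6-311+G(d,p)//B3LYP-D3(BJ)/def2-SVP in the gas phase. Its partner for the two sides is a 20.2 kcal/mol reaction energy in electronic energy between the separate, relaxed molecules of the two sides at M06-2X/6-311+G(d,p)//B3LYP-D3(BJ)/def2-SVP in the gas phase. In electronic energy in the gas phase, the change from B3LYP-D3(BJ)/def2-SVP to M06-2X/6-311+G(d,p)//B3LYP-D3(BJ)/def2-SVP raises the barrier, counted from the reactant at its lowest located minimum, by 2.4 kcal/mol.

And the third? Here the step has a barrier that comes to 59.5 kcal/mol in electronic energy above the reactant at its lowest located minimum at M06-2X/def2-TZVP//B3LYP-D3(BJ)/def2-SVP in the gas phase. With that comes a 17.9 kcal/mol reaction energy in electronic energy between the separate, relaxed molecules of the two sides at M06-2X/def2-TZVP//B3LYP-D3(BJ)/def2-SVP in the gas phase. In electronic energy in the gas phase, the change from B3LYP-D3(BJ)/def2-SVP to M06-2X/def2-TZVP//B3LYP-D3(BJ)/def2-SVP raises the barrier, counted from the reactant at its lowest located minimum, by 2.6 kcal/mol.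

One level remains, and it keeps the basis set of the optimisation while it changes the functional. For this last single point the step has a barrier that comes to 66.0 kcal/mol in electronic energy above the reactant at its lowest located minimum at ωB97X-D/def2-SVP//B3LYP-D3(BJ)/def2-SVP in the gas phase. Alongside stands a 26.8 kcal/mol reaction energy in electronic energy between the separate, relaxed molecules of the two sides at ωB97X-D/def2-SVP//B3LYP-D3(BJ)/def2-SVP in the gas phase. In electronic energy in the gas phase, the change from B3LYP-D3(BJ)/def2-SVP to ωB97X-D/def2-SVP//B3LYP-D3(BJ)/def2-SVP raises the barrier, counted from the reactant at its lowest located minimum, by 9.1 kcal/mol.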